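`Fc1ccc([N:3]=[N+:4]=[N-:1])cc1.CO/[CH:8]=[CH:5]/C`

The bonds of this step change within a ring of five atoms: N3, N4 and N1 of the azide chain, and C5 and C8 of the alkene. The reaction as drawn is `Fc1ccc([N:3]=[N+:4]=[N-:1])cc1.CO/[CH:8]=[CH:5]/C>>CO[C@@H:8]1[N:1]=[N:4][N:3](c2ccc(F)cc2)[C@H:5]1C`. As drawn, from left to right, this step is a 1,3-dipolar cycloaddition of an azide to an alkene.

On the left of the drawing, N3, N4 and N1 form a chain with N4 in the middle. N3 carries the fluorinated benzene ring, N4 carries a formal positive charge and N1 a formal negative charge. In the other partner, C8 carries the methoxy group, C5 carries the methyl group, and the two carbons are joined by a double bond. On the right, both formal charges are gone and a five-membered ring stands in their place. Two bonds form, N3-C5 and N1-C8. The nitrogen with the benzene ring is thus bonded to the carbon with the methyl group, and the end nitrogen to the carbon with the methoxy group. C5-C8 drops to a single bond, and so does N3-N4. The product as drawn has a double bond between N1 and N4.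

The drawing leaves open how the energy runs along the path. The setting, unless another is named: electronic energy, B3LYP-D3(BJ)/def2-SVP, the gas phase, with a barrier measured from the complex of the two partners. In what follows, by bond order is meant the Wiberg bond order in the IAO basis, by charge the IAO charge.

Attention belongs on the atoms of the two new bonds, N3 with C5 and N1 with C8: 25% into the stretch of the path in which the bonds change, the electronic energy at B3LYP-D3(BJ)/def2-SVP in the gas phase stands at 18.3 kcal/mol above the complex of the two partners; N3-C5 is 2.32 Å long (bond order 0.16), N1-C8 is 2.36 Å long (0.18). Where on the path does the transition state lie? Here, 42% of the stretch of the path in which the bonds change lies before the transition state. How far have the bond changes come at that point? In the calculation, judged by how far the bond changes have come at the transition state, 34% on average (under 40% early, over 60% late), the transition state is early; the per cent of the stretch says where it lies on the way, which is another measure. How high is the barrier? The calculation gives a 20.6 kcal/mol barrier in electronic energy above the complex of the two partners at B3LYP-D3(BJ)/def2-SVP in the gas phase. Beside it stands a 25.9 kcal/mol barrier in electronic energy above the complex of the two partners at ωB97M-V/def2-TZVP//B3LYP-D3(BJ)/def2-SVP in the gas phase. The path has a single stage.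

What are the lengths of N3-C5 and N1-C8 beyond the transition state, and where does the energy stand there? In the calculation, 97% into the stretch of the path in which the bonds change, the electronic energy at B3LYP-D3(BJ)/def2-SVP in the gas phase stands at 12.4 kcal/mol below the complex of the two partners; N3-C5 is 1.60 Å long (bond order 0.88), N1-C8 is 1.58 Å long (0.90). From the point at 97% of that stretch the energy has 10.1 kcal/mol yet to fall to the minimum at the product end of the path. The step comes with a reaction energy that comes to -22.5 kcal/mol in electronic energy between the minima at the two ends of the path at B3LYP-D3(BJ)/def2-SVP in the gas phase.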